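Start with what sits on the reacting atoms in `COC(=O)[c:1]1[n:6][n:11][cH:5][n:9][n:8]1.C[C:10]#[C:3]C=O>>COC(=O)[C@@:1]12[N:6]=[N:11][C@@H:5]([N:9]=[N:8]1)[C:3](C=O)=[C:10]2C`. As drawn, from left to right, this step is a Diels-Alder reaction of an azine with an alkyne. The molecule on the left is a six-membered ring of two carbons and four nitrogens. Its carbon C1 carries a methyl ester group and its carbon C5 carries a hydrogen, and each of these carbons stands between two ring nitrogens: N6 and N8 at C1, N9 and N11 at C5. The nitrogens are bonded in pairs, N6 to N11 and N8 to N9. The partner is an alkyne with a triple bond between C10, which carries a methyl group, and C3, which carries a formyl group. On the right stands one molecule, a bicyclic adduct. Two bonds form: C1-C10 joins the carbon bearing the ester to the carbon bearing the methyl group, and C5-C3 joins the carbon bearing the hydrogen to the carbon bearing the formyl group. None of the bonds drawn on the left is gone on the right. C10-C3 drops to a double bond, with the methyl and formyl groups on its two ends. C1-N6, C1-N8, N9-C5 and N11-C5 each drop to a single bond, while N6-N11 and N8-N9 each rise to a double bond. C1 and C5 are now linked by three bridges of two atoms each: N6 and N11, N8 and N9, C10 and C3. Reaction energies are differences between the separate, relaxed molecules of the two sides; the energies are electronic, in the gas phase; one set of geometries, optimised at B3LYP-D3(BJ)/def2-SVP, serves both levels. At M06-2X/def2-TZVP this step's reaction energy is -42.1 kcal/mol; at ωB97M-V/def2-TZVP it is -45.1 kcal/mol; that is a shift of -3.0 kcal/mol. Over 182 counted steps of this class, the same change of level shifts the reaction energy by -3.1 kcal/mol in the median, by -4.0 kcal/mol to -2.2 kcal/mol in eight of ten; this step, one of those counted, lies inside that span. On a further step of the class, its reaction energy at M06-2X/def2-TZVP less 3.1 kcal/mol stands for the one at ωB97M-V/def2-TZVP, usually to within 0.9 kcal/mol, that span's farthest reach from its median; such a margin covers the move from one level to the other and says nothing of the error left at the second. This step by the rule: -42.1 kcal/mol less 3.1 kcal/mol comes to -45.2 kcal/mol; at ωB97M-V/def2-TZVP the calculation gives -45.1 kcal/mol, a gap of 0.1 kcal/mol, inside the margin; taken over unchanged, the value at M06-2X/def2-TZVP would lie 3.0 kcal/mol from the one at ωB97M-V/def2-TZVP.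

How often such an estimate holds was counted on some computed cases of the class; for further cases it may hold less often.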